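`c1ccc(-c2ccc([C@@H:6]([CH2:5]c3cc(c(OC)cc3[N+]([O-])=O)OC)[O:2][C:4](=[O:7])C)cc2)cc1`

Notes to self, reading the drawn reactant. C6 carries the ester oxygen O2 and a phenyl ring with a second phenyl ring at its para position. Its neighbour C5 is a methylene carbon, one of whose hydrogens is H5, and it sits on a benzene ring with a nitro group ortho to it and two methoxy groups elsewhere on the ring. O2 links C6 to the carbonyl carbon C4, which also bears the carbonyl oxygen O7 and a methyl group. The whole step as drawn: `c1ccc(-c2ccc([C@@H:6]([CH2:5]c3cc(c(OC)cc3[N+]([O-])=O)OC)[O:2][C:4](=[O:7])C)cc2)cc1>>O=[N+](c1c(/[CH:5]=[CH:6]\c2ccc(-c3ccccc3)cc2)cc(c(OC)c1)OC)[O-].C[C:4](=[O:2])[OH:7]`.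

The reaction is a loss of acetic acid from an acetate.

Bonds to track: O7-H5 forms, while C6-O2 and C5-H5 break. In the drawn products C5-C6 becomes a double bond, O2-C4 rises to a double bond and C4-O7 drops to a single bond. The alkene is drawn cis.

The forecaster pictured a transition state of ion-pair character, with a carbocation-like C6 and an acetate-like fragment. It reasoned that the biphenyl group on C6 should stabilise the developing positive charge. It expected C6-O2 to stretch ahead of the other changes. The forecaster reasoned that the ortho nitro group should make H5 more acidic and ease its removal by O7. It expected H5 to be shared between C5 and O7, somewhat closer to O7. The forecaster expected the barrier to sit below that of a simple alkyl acetate. It thought the cis alkene geometry would give back a small part of that gain.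

Now the geometry. The optimised reactant has C6-O2 of length 1.45 Å at the reactant end and a C5-H5 distance of 1.09 Å at the path's reactant end. Acetic acid on the product side has O7-H5 measuring 0.98 Å at the path's end. The saddle point shows 1.36 Å for O7-H5 and 2.07 Å for C6-O2 and 1.28 Å for C5-H5. H5 sits closer to C5, so the guess that it would be closer to O7 did not hold. Take O7-H5: the forecast of 1.25 Å for O7-H5 was 0.11 Å too short. The guess of 2.20 Å for C6-O2 was 0.13 Å too long.

GFN2-xTB provided the Wiberg bond orders. Around H5 the transition state has a C5-H5 bond order of 0.48 in the transition state and an O7-H5 bond order of 0.32. At C6 it has a C6-O2 bond order of 0.28 and a C5-C6 bond order of 1.32. The acetate unit carries a C4-O7 bond order of 1.43 and an O2-C4 bond order of 1.48.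

Now the height of the step. Counting starts at the minimum at the start of the path, with gas-phase electronic energy. Behind energies and coordinates stands a neural network potential, OrbMol v2. The potential imitates ωB97M-V with def2-TZVPD. A small network trained on related steps at the potential's target DFT level corrected the electronic energies. The computation gives an activation barrier of 46.2 kcal/mol. The blind guess of 42.0 kcal/mol for the barrier was 4.2 kcal/mol too low. For the overall step there is a 5.2 kcal/mol reaction energy from one end of the path to the other, where the products remain together as one complex. The barrier belongs to one starting conformer. Zero-point energy is left out of the electronic energies, while a hydrogen moves in this step.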